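Student: Can you walk me through this step, `CO/[CH:8]=[CH:5]/[C:1](C)=[N+:3]=[N-:4]>>CO[C@@H:8]1[CH:5]=[C:1](C)[N:3]=[N:4]1`, from the drawing to the barrier?

Tutor: Start with the bonds, reading the labels on both sides. One new bond forms, C8-N4, and no bond is drawn as breaking. Around it the drawing shifts: C5-C1 rises to a double bond, C8-C5 drops to a single bond, and C1-N3 drops to a single bond. N3-N4 is drawn double on both sides.

Next, look at what sits on these atoms. C8 carries the methoxy group and one hydrogen, C5 carries one hydrogen, and C1 carries the methyl group. In the reactant, N3 bears a formal positive charge and N4 a formal negative one, while the product bears no formal charges. The product holds a five-membered ring.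

The step drawn here, read from left to right, is a 1,5-electrocyclisation of a vinyldiazo compound to a 3H-pyrazole.

That leaves several questions. How close are C8 and N4 at the saddle point? How far has the new bond come there, and where do the neighbouring bonds stand? Does charge shift on the two atoms that join? And how much energy does the step take?

Take the distance. The optimised saddle-point structure has C8-N4 measuring 2.26 Å at the transition state. The closed ring has C8-N4 measuring 1.49 Å at the product end of the path. The saddle-point structure also has a single imaginary frequency of 348i cm-1.

To follow the bonds, note that by bond order is meant the Wiberg bond order in the IAO basis, by charge the IAO charge, at B3LYP-D3(BJ)/def2-SVP. The new bond appears as C8-N4 with a bond order of 0.37 at the transition state. C8-N4 has covered 35% of the way to its product bond order. The neighbours along the chain stand at C5-C1 with a bond order of 1.45, C8-C5 with a bond order of 1.35 and C1-N3 with a bond order of 1.20. The nitrogen pair has N3-N4 with a bond order of 2.08. The saddle point is early. Along the path the bonds change in one stage.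

Now the two atoms that join. On the carbon end, the calculation has a charge of 0.04 e on C8 at the reactant end of the path beside a charge of 0.03 e on C8 at the transition state. On the nitrogen end stand a charge of -0.16 e on N4 at the reactant end of the path and a charge of -0.15 e on N4 at the transition state.

Now the energies: here the level is ωB97M-V/def2-TZVP//B3LYP-D3(BJ)/def2-SVP in the gas phase, energies are told in electronic energy and a barrier is measured from the reactant at its lowest located minimum, save where something else is named. How high is the climb? The calculation gives a 25.1 kcal/mol barrier in electronic energy above the reactant at its lowest located minimum at ωB97M-V/def2-TZVP//B3LYP-D3(BJ)/def2-SVP in the gas phase. And where does the step end? It ends with a -11.5 kcal/mol reaction energy in electronic energy between the reactant and the product, each at its lowest located minimum at ωB97M-V/def2-TZVP//B3LYP-D3(BJ)/def2-SVP in the gas phase.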